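`C1CC1/[CH:2]=[CH:4]/[CH:8]=[CH2:7].O=C/[CH:6]=[CH:3]/Cl`

The bonds change in a ring of six atoms, C2, C4, C8, C7, C3 and C6, in the reaction `C1CC1/[CH:2]=[CH:4]/[CH:8]=[CH2:7].O=C/[CH:6]=[CH:3]/Cl>>O=C[C@@H:6]1[C@@H:2](C2CC2)[CH:4]=[CH:8][CH2:7][C@H:3]1Cl`. As drawn, from left to right, this step is a Diels-Alder reaction.

What are the two molecules on the left? One is `[CH2:7]=[CH:8]/[CH:4]=[CH:2]/C1CC1`, an open chain of four carbons with its double bonds at C2-C4 and C7-C8; C7 is a methylene end, and C2 bears a cyclopropyl group, trans to C8 across C2-C4. The other is `O=C/[CH:6]=[CH:3]/Cl`, with a double bond at C3-C6, a formyl group on C6 and a chlorine atom on C3, these two groups trans across that bond.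

What stands on the right? One molecule, `O=C[C@H]1[C@H](Cl)CC=C[C@@H]1C1CC1`, a cyclohexene.

Which bonds are new? Two bonds form, each from one end of the chain to one carbon of the second molecule. C7-C3 forms between the methylene end and the carbon bearing chlorine. C2-C6 forms between the carbon bearing cyclopropyl and the carbon bearing formyl.

Which double bonds are gone? C4-C2 drops to a single bond, C7-C8 drops to a single bond, and C3-C6 drops to a single bond. C8-C4 rises to a double bond.

What sits at the new bonds? The three groups stand on neighbouring ring carbons, in the sequence C2, C6, C3, and the product as drawn gives each of these carbons a fixed configuration.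

Throughout this class two molecules become one; everything here is at B3LYP-D3(BJ)/def2-SVP in the gas phase, the geometries and harmonic frequencies too; for both reaction energies the reactant side's energy is taken off the product side's: a difference between the separate, relaxed molecules of the two sides; 298.15 K, every species an ideal gas at 1 atm.

The electronic reaction energy of this step, -42.4 kcal/mol, becomes -23.2 kcal/mol in free energy: the correction amounts to +19.2 kcal/mol.

By itself the entropy term is +15.2 kcal/mol: of two molecules' translation and rotation only one molecule's is left in the product; beside the entropy term stands +4.0 kcal/mol of zero-point energy and thermal enthalpy.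

Class aside, over 22,021 computed steps in which two molecules become one, none larger than 28 non-hydrogen atoms, the median of the corrections is +18.1 kcal/mol and four in five fall between +16.1 kcal/mol and +19.7 kcal/mol; without a class to go by, the estimate is the electronic reaction energy plus 18.1 kcal/mol, give or take 2.0 kcal/mol. The margin is too narrow for some kinds of joining, though, whose correction is only about 15 kcal/mol.

Among 4,078 counted steps of this class the median correction is +18.9 kcal/mol; +17.3 kcal/mol to +19.7 kcal/mol holds four in five; the step told here stands inside that range.

The reaction energy in free energy of a further step of this class is estimated by its electronic reaction energy plus 18.9 kcal/mol, the margin being 1.6 kcal/mol (how far that range reaches from its median); the margins told here describe the correction's spread, not the reaction energy's accuracy.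

For this step the count of molecules alone leads to -24.3 kcal/mol, the calculation to -23.2 kcal/mol: a gap of 1.1 kcal/mol, inside the count's margin of 2.0 kcal/mol.

By the class's median, -42.4 kcal/mol plus 18.9 kcal/mol, the estimate for this step is -23.5 kcal/mol: a gap of 0.3 kcal/mol to the computed -23.2 kcal/mol, inside the class's margin of 1.6 kcal/mol; of the two the class's rule lands nearer.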